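A: Reading `CO[C:8](=[CH2:9])[CH2:4][O:5][CH-:6][c:3]1ccccc1>>CO[C:8]([CH2:9][C@H:6]([O-:5])[c:3]1ccccc1)=[CH2:4]`, one new bond and one lost bond define the step: C9-C6 forms and C4-O5 breaks.

B: Where do those atoms stand in the reactant, `C=C(CO[CH-]c1ccccc1)OC`?

A: C6 is the carbon with the formal negative charge; it carries a hydrogen, the phenyl ring through C3, and O5. O5 links it to C4, a methylene carbon. C4 is bound to C8, which holds the methoxy group and the double bond to the methylene end C9.

B: So C6 bonds to the terminal carbon of the double bond, at C9, and not to C8 or C4?

A: Yes. The chain as drawn runs C6, O5, C4, C8, C9, and the new bond joins its two ends.

B: The drawn product still has a double bond. Which one is it?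

A: C8-C4 rises to a double bond and C9-C8 drops to a single bond. The methoxy group stays on C8, and C4 becomes the methylene end.

B: What becomes of the formal charge?

A: As drawn, it passes from C6 to O5. The product is an alkoxide, with O5 bound only to C6.

B: And C6 itself?

A: It keeps O5, its hydrogen and C3, and it gains C9. That makes four different groups on C6, and the product is drawn with one configuration there.

B: Does anything enter or leave?

A: Nothing. One anion rearranges within itself, and reactant and product hold the same atoms.

B: How high is the barrier between them?

A: No structure was relaxed in a solvent: each number there rests on single points at the gas-phase geometries and is set against the gas phase; energies are electronic, at B3LYP-D3(BJ)/def2-SVP, the barrier counted from the minimum at the reactant end of the path; 0.5 kcal/mol or less counts as about the same. The calculation assigns this step a barrier of 4.9 kcal/mol in the gas phase.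

B: Acetonitrile raises the barrier by 2.9 kcal/mol in the conductor-like model and raises it by 4.1 kcal/mol in SMD.

A: Toluene raises the barrier by 1.7 kcal/mol in the conductor-like model and raises it by 2.1 kcal/mol in SMD.

B: Acetonitrile leaves the barrier 1.2 kcal/mol above where toluene leaves it, both in the conductor-like model.

A: By charge is meant the IAO charge.

B: The labelled atoms are C3, the ring carbon on C6, and the chain C6, O5, C4, C8, C9; at them C9-C6 forms, C4-O5 breaks, C8-C4 rises to a double bond and C9-C8 drops to a single bond. At the transition state the labelled atoms bear about as much charge, signs aside, as at the reactant end of the path. Of every 100 steps computed alike whose labelled atoms bear about as much charge, signs aside, at the transition state, acetonitrile in the conductor-like model lowers the barrier in 51, leaves it about the same in 33 and raises it in 16: this step is one of the 16 with the higher barrier; in SMD acetonitrile raises this step's barrier.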